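`NC(=O)c1c(F)ccc(OCC[C:2](c2ccccc2)=[O:6])c1F.[MnH:5]<-1<-2(<-[NH:7](CC[P:8]1(C)C)CC[P:4]2(C)C)(<-[C-]#[O+])<-[C-]#[O+]`

Next to the metal Mn5 sit the hydride H5, the amine N7 with its H7, and the phosphorus atoms P4 and P8, while the partner is an aryl ketone, C2 bonded to O6 and to a phenyl ring, on a chain ending in a fluorinated benzamide. The step reads: `NC(=O)c1c(F)ccc(OCC[C:2](c2ccccc2)=[O:6])c1F.[MnH:5]<-1<-2(<-[NH:7](CC[P:8]1(C)C)CC[P:4]2(C)C)(<-[C-]#[O+])<-[C-]#[O+]>>[Mn+:5]<-1<-2(<-[C-]#[O+])(<-[P:4](C)(CC[NH:7]1CC[P:8]2(C)C)C)<-[C-]#[O+].NC(=O)c1c(F)ccc(OCC[C@H:2](c2ccccc2)[O-:6])c1F`

What happens here is the shift of a hydride from a pincer complex of manganese to a carbonyl group, as far as the ion pair. In the starting complex Mn5 holds two carbon monoxide ligands and an amine pincer with two dimethylphosphino arms. The neural network potential OrbMol v2 gave energies and coordinates. In the drawing C2-H5 forms while Mn5-H5 breaks. The two molecules lie together as a single complex at the start. Read off the end of the drawing, O6 is an alkoxide and Mn5 sits in a cation. The complex was computed as a singlet throughout.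

The forecaster had the drawing, the kind of step, the method and a note on the starting form, but no number. The forecaster judged the hydride strongly hydridic, with the electron-rich phosphino arms and the amine pushing density onto manganese and a carbon monoxide ligand opposite weakening Mn5-H5, and it reasoned that the methyl groups on phosphorus left the pocket open to the ketone. It expected H7 to hold O6 by a hydrogen bond from the start, tightening as charge built on oxygen, and took this contact as the reason a separated charge pair could exist at all in the gas phase. It reasoned that the phenyl ring on C2 would lose some conjugation as that carbon pyramidalised, yet help accept charge in the saddle region. The forecaster also allowed that the distant amide could offer a further hydrogen bond to the alkoxide if the chain folded. It judged charge separation costly in the gas phase, but expected the tight pair and the cation's relaxation around its open site to hold the uphill cost to a modest value. Since it took the step as mildly uphill, it expected a somewhat late saddle point.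

OrbMol v2 was fitted to ωB97M-V/def2-TZVPD, and a small network trained at this level on similar steps corrected the electronic energies. Zero-point energy is left out of the electronic energies, and a hydrogen moves in this step. Gas-phase electronic energy is meant, measured from the starting minimum. The calculation reached a saddle point 5.8 kcal/mol above the start. Just one starting conformer and arrangement of the partners was followed. Counted from the start, the final form is 1.1 kcal/mol lower. The step ends at an ion pair, in which O6 is held by H7 on N7. At the end H5 still bridges to Mn5, though no bond is drawn. No bond lengths are given for the start and the end, as too few were checked.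

How far had the hydride travelled? At the transition state C2-H5 measures 1.67 Å, and Mn5-H5 stands at 1.72 Å at the saddle point. At the transition state O6···H7 comes to 1.83 Å. At the saddle point N7-H7 measures 1.03 Å, and O6-C2 is 1.25 Å at the saddle. Mn5-N7 reads 2.14 Å at the saddle point, and Mn5-P4 is 2.26 Å at the saddle point. Mn5-P8 stands at 2.26 Å at the transition state. Just this one step of the cycle was calculated.

How did the forecast fare? The guess for the barrier, 13.0 kcal/mol, was 7.2 kcal/mol too high. On the end minus the start the forecaster gave 7.0 kcal/mol, which is 8.1 kcal/mol too high. The guess of 1.55 Å for C2-H5 at the saddle was 0.12 Å too short, and the guess for Mn5-H5 in the transition state, 1.75 Å, turned out 0.03 Å too long.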